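In `[H]/N=[C:6](\N)[C:7](=C)[N:3]=[O:5]>>[H]/N=[C:6](\N)[N+:3]([O-:5])=[C:7]=C`, C6-N3 has to form and C6-C7 has to break. In this step, as in every member of its class, a carbon-nitrogen bond forms, a carbon-carbon bond breaks, a carbon-nitrogen single bond becomes a double bond and a nitrogen-oxygen double bond becomes a single bond; the members are steps that start from one molecule, all from a public data set and recomputed here. The class takes in which changing bonds share an atom and leaves out all else in a structure; in size the members go up to 9 non-hydrogen atoms. The reactant is an open chain of seven non-hydrogen atoms. C6 is the carbon of an amidine unit: it carries a doubly bonded imine nitrogen with its hydrogen, a singly bonded amino nitrogen, and C7. C7 is an alkene carbon, doubly bonded to a terminal methylene group and singly bonded to C6 and to N3. N3 is the nitrogen of a nitroso group, singly bonded to C7 and doubly bonded to O5, and no atom carries a formal charge as drawn. C6 leaves C7 and takes N3 as its new neighbour, so the amidine unit ends up on nitrogen. N3-O5 drops to a single bond and C7-N3 rises to a double bond. In the product N3 bears the amidine carbon and a formal positive charge, O5 holds a formal negative charge, and C7 has two neighbours, N3 and the methylene carbon, each through a double bond. At the saddle point three of the four labelled atoms form a ring and the fourth lies outside it. On geometries from B3LYP-D3(BJ)/def2-SVP throughout: electronic energies in the gas phase, with barriers from the minimum at the reactant end of the path. The barrier of this step: 64.8 kcal/mol at B3LYP-D3(BJ)/def2-SVP; 66.3 kcal/mol at ωB97M-V/def2-TZVP; the move, +1.5 kcal/mol. Eight of ten of the 33 steps of its class computed alike show a move between +2.6 kcal/mol and +5.7 kcal/mol, with a median of +4.0 kcal/mol: this step lies under the lower end of that span. For a next step of this class computed alike, add the class's median to its barrier at B3LYP-D3(BJ)/def2-SVP and allow 1.7 kcal/mol either way for the barrier at ωB97M-V/def2-TZVP: it held in eight of ten or more of these steps. If nothing is added, this step's barrier at B3LYP-D3(BJ)/def2-SVP is 1.5 kcal/mol off the one at ωB97M-V/def2-TZVP; once the median is added the distance is 2.5 kcal/mol (the sum: 68.8 kcal/mol): outside the allowance; here the barrier at B3LYP-D3(BJ)/def2-SVP taken as it is lies nearer than the sum. This step is one of the 33 steps counted.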